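As drawn, `c1(C(=O)N2CS(c3ccccc23)(=O)=O)cc(c(O)c(C#N)c1)[C:1]#[CH:2].c1(OC)ccc([N:5]=[N+:6]=[N-:7])cc1>>c1cc(ccc1OC)-[n:5]1[n:6][n:7][c:1](-c2c(O)c(cc(C(N3c4ccccc4S(C3)(=O)=O)=O)c2)C#N)[cH:2]1`, the alkyne carbon C1 sits directly on the benzene ring of the substrate, and C2 at the alkyne's tip carries only its hydrogen. That ring has a hydroxyl group on the carbon next to the one bearing C1. The hydroxyl carbon has a cyano group on its other side, and an amide carbonyl stands across the ring from the hydroxyl. The nitrogen of that amide sits in a second ring that also holds a sulfonyl group. On the other partner, N5 of the anisyl azide sits on a benzene ring with a methoxy group across from it, and N7 is the bare terminal nitrogen of the azide. The drawing shows a cycloaddition of an azide to a terminal alkyne that gives the 1,4-triazole. The new bonds are C2-N5 and C1-N7, and the triazole ring closes through them.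

The forecaster saw the drawings, the changing bonds, the method and what was asked, but no number. The forecaster reasoned that the substituents would leave the alkyne's ring fairly poor in electrons. The forecaster thought that the methoxy group would raise the donor orbital of the azide. That pairing should trim the barrier slightly. The forecaster assumed that an energy counted from separated molecules would carry no entropy penalty. It reasoned that dispersion attraction between the partners would trim the value as well.

At the saddle point the forecaster pictured C2-N5 as the shorter of the two forming bonds. Terminal C2 should be free to approach more closely. The forecaster reasoned that the aryl group on C1 would stabilise the charge and spin developing there, and that C1 would stay further out. Both energies and geometries were taken from a neural network potential named OrbMol v2. The potential approximates ωB97M-V/def2-TZVPD. A small network taught on like steps at the potential's target DFT level corrected both geometries and energies.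

The optimised saddle point has lengths of 2.06 Å for C2-N5 and 2.16 Å for C1-N7 at the transition state. The forecast of 2.05 Å for C2-N5 was 0.01 Å too short. On the bond to C1, the forecast of 2.28 Å for C1-N7 lay 0.12 Å too long.

GFN2-xTB supplied the Wiberg bond orders and the charges. The two forming bonds show a C2-N5 bond order of 0.29 in the transition structure and a C1-N7 bond order of 0.26. In the alkyne unit the calculation shows a C2-C1 bond order of 2.50. The azide chain carries an N5-N6 bond order of 1.43 and an N6-N7 bond order of 2.10. In the triazole the two new bonds stand at a C2-N5 distance of 1.35 Å at the path's end and a C1-N7 distance of 1.36 Å at the path's end.

Now the height of the step. Barriers count from the separated molecules, as gas-phase electronic energy. The climb comes out as a 17.3 kcal/mol barrier. The blind guess of 18.0 kcal/mol for the barrier turned out 0.7 kcal/mol too high. On the product side stands a reaction energy that comes to -81.1 kcal/mol between the isolated, relaxed molecules of the two sides. A single initial conformer underlies the barrier. Not drawn is a hydrogen bond at the end, from a hydroxyl hydrogen to N7.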